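The step is drawn as `CO[C:9]1=[CH:7][CH:3]=[CH:8]C1.CC(=O)OC[CH:6]=[O:1]>>CO[C@:9]12C[C@H:8]([CH:3]=[CH:7]1)[C@H:6](COC(C)=O)[O:1]2`. On the left, the five-membered ring carries a methoxy group on C9; C9 is double-bonded to C7, C3 is double-bonded to C8, and a methylene carbon closes the ring between C8 and C9. In the other molecule, C6 is double-bonded to O1 and carries an acetoxymethyl group and a hydrogen. Two bonds form: C8-C6 joins a ring carbon to the carbon of the carbonyl group, and C9-O1 joins the oxygen to the carbon with the methoxy group. C7-C9 drops to a single bond, C8-C3 drops to a single bond, C6-O1 drops to a single bond, and C3-C7 rises to a double bond. On the right, C9 has the methoxy group, O1, C7 and the methylene carbon as neighbours. As drawn, from left to right, this step is a hetero-Diels-Alder reaction of a diene with a heterodienophile.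

The saddle point and the minima on both sides were optimised at B3LYP-D3(BJ)/def2-SVP, and every other level here is a single point on those geometries. At the saddle point the reacting atoms form a ring of six atoms, and the arrangement is endo, with acetoxymethyl as the reference group. How high is the barrier at each level, what is the reaction energy, and how far do the barriers at the other levels lie from the one at the level of the geometry? Unless the sentence names something else, read every energy as electronic energy at B3LYP-D3(BJ)/def2-SVP in the gas phase and every barrier as measured from the separated molecules. At the geometry's own level, the calculation gives the step a barrier of 7.1 kcal/mol above the separated molecules, in electronic energy at B3LYP-D3(BJ)/def2-SVP in the gas phase. For the whole step it arrives at a reaction energy of -13.0 kcal/mol between the separate, relaxed molecules of the two sides, in electronic energy at B3LYP-D3(BJ)/def2-SVP in the gas phase.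

Another basis set comes next. Single points with it yield a barrier of 6.0 kcal/mol above the separated molecules, in electronic energy at B3LYP-D3(BJ)/6-31G(d)//B3LYP-D3(BJ)/def2-SVP in the gas phase. The same level has a reaction energy of -14.0 kcal/mol between the separate, relaxed molecules of the two sides, in electronic energy at B3LYP-D3(BJ)/6-31G(d)//B3LYP-D3(BJ)/def2-SVP in the gas phase.

A second functional follows, taken with two basis sets. Its first level yields a barrier of 4.6 kcal/mol above the separated molecules, in electronic energy at PBE0-D3(BJ)/def2-SVP//B3LYP-D3(BJ)/def2-SVP in the gas phase, and for the whole step there is a reaction energy of -20.8 kcal/mol between the separate, relaxed molecules of the two sides, in electronic energy at PBE0-D3(BJ)/def2-SVP//B3LYP-D3(BJ)/def2-SVP in the gas phase. Set beside the geometry's own level, from B3LYP-D3(BJ)/def2-SVP to PBE0-D3(BJ)/def2-SVP//B3LYP-D3(BJ)/def2-SVP the barrier, counted from the separated molecules, falls by 2.5 kcal/mol; both barriers are in electronic energy in the gas phase. The other basis set brings a barrier of 7.5 kcal/mol above the separated molecules, in electronic energy at PBE0-D3(BJ)/def2-TZVP//B3LYP-D3(BJ)/def2-SVP in the gas phase, and for the whole step a reaction energy of -15.8 kcal/mol between the separate, relaxed molecules of the two sides, in electronic energy at PBE0-D3(BJ)/def2-TZVP//B3LYP-D3(BJ)/def2-SVP in the gas phase. As for the shift, from B3LYP-D3(BJ)/def2-SVP to PBE0-D3(BJ)/def2-TZVP//B3LYP-D3(BJ)/def2-SVP the barrier, counted from the separated molecules, moves by 0.4 kcal/mol: the two values count as about the same; both barriers are in electronic energy in the gas phase.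

A third functional closes the series, again with two basis sets. The first of these single points comes out at a barrier of 11.0 kcal/mol above the separated molecules, in electronic energy at ωB97X-D/6-311+G(d,p)//B3LYP-D3(BJ)/def2-SVP in the gas phase, and the step as a whole at a reaction energy of -13.3 kcal/mol between the separate, relaxed molecules of the two sides, in electronic energy at ωB97X-D/6-311+G(d,p)//B3LYP-D3(BJ)/def2-SVP in the gas phase. Here, from B3LYP-D3(BJ)/def2-SVP to ωB97X-D/6-311+G(d,p)//B3LYP-D3(BJ)/def2-SVP the barrier, counted from the separated molecules, rises by 3.9 kcal/mol; both barriers are in electronic energy in the gas phase. The last level brings a barrier of 12.7 kcal/mol above the separated molecules, in electronic energy at ωB97X-D/def2-TZVP//B3LYP-D3(BJ)/def2-SVP in the gas phase, and the step as a whole comes to a reaction energy of -11.8 kcal/mol between the separate, relaxed molecules of the two sides, in electronic energy at ωB97X-D/def2-TZVP//B3LYP-D3(BJ)/def2-SVP in the gas phase. Finally, from B3LYP-D3(BJ)/def2-SVP to ωB97X-D/def2-TZVP//B3LYP-D3(BJ)/def2-SVP the barrier, counted from the separated molecules, rises by 5.6 kcal/mol; both barriers are in electronic energy in the gas phase.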